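The forecaster could see the structures, the bonds that change and what was asked; it could see no number of the calculation. Here is the step as drawn: `COC(=O)[C@H]1[C@H](C(F)(F)F)[C@@H:7]2[CH:8]=[N:6][C@@:3]1(C)[N:2]=[N:4]2>>COC(=O)[C@H]1[C@H](C(F)(F)F)[CH:7]=[CH:8][N:6]=[C:3]1C.[N:4]#[N:2]`. As drawn, from left to right, this step is a retro-Diels-Alder loss of dinitrogen from the bicyclic adduct of an azine and an alkene.

What can be read from the drawing alone? Two bonds break, C3-N2 and N4-C7, and N2 and N4 leave as dinitrogen. C3 carries the methyl group and is joined to N2, N6 and the carbon with the ester group. C7 carries a hydrogen and is joined to N4, C8 and the carbon with the trifluoromethyl group. On the product side C3-N6 and C7-C8 are double bonds, C8-N6 drops to a single bond, and N2-N4 is the triple bond of dinitrogen.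

The drawing withholds the cost of all this, and the place of the saddle point on the path. The forecaster expected a strongly downhill step. It reasoned that so large a driving force should put the transition state early. It also reasoned that the nitrogen-nitrogen pi bond already present should make the emerging triple bond cheap, and that this should ease the climb. The forecaster guessed a free energy of activation on that reasoning.

Are the two breaking bonds equal partners? The forecaster judged them unequal. It expected the methyl group and the neighbouring nitrogen to help C3 let go of N2. It expected the trifluoromethyl group on the carbon next to C7 to make C7 reluctant to release N4. It therefore expected C3-N2 to be clearly the more stretched of the two at the transition state.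

Each of these points needs its number, and energies need a convention: barriers are counted from the minimum at the reactant end of the path; unless something else is named they are given in free energy (low modes after Grimme, 1 atm), in the gas phase, at M06-2X/def2-TZVP//B3LYP-D3(BJ)/def2-SVP. What is the overall balance of the step? The calculation assigns it a -46.3 kcal/mol reaction energy in free energy (low modes after Grimme, 1 atm) between the minima at the two ends of the path at M06-2X/def2-TZVP//B3LYP-D3(BJ)/def2-SVP in the gas phase. And how high is the pass on the way there? The climb comes out as a barrier of 6.3 kcal/mol in free energy (low modes after Grimme, 1 atm) above the minimum at the reactant end of the path at M06-2X/def2-TZVP//B3LYP-D3(BJ)/def2-SVP in the gas phase. The blind forecast of 23.0 kcal/mol for the barrier in free energy (low modes after Grimme, 1 atm) above the minimum at the reactant end of the path at M06-2X/def2-TZVP//B3LYP-D3(BJ)/def2-SVP in the gas phase lies 16.7 kcal/mol over the calculated value.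

Now the geometry. Any stretch needs a starting value, and the path begins with a C3-N2 distance of 1.52 Å at the reactant end of the path and an N4-C7 distance of 1.51 Å. Where does the first of these bonds stand at the saddle point? The optimised structure has a C3-N2 distance of 1.80 Å at the transition state. The forecast of 2.12 Å for C3-N2 is 0.32 Å longer than the calculated value. And the other breaking bond? In the calculation it comes to an N4-C7 distance of 1.83 Å. The forecast of 1.90 Å for N4-C7 is 0.07 Å longer than the calculated value and counts as a hit.

Distances leave a question open: how much of the bonding has gone? The charges are IAO charges and the bond orders are of Wiberg's kind, in the IAO basis, at B3LYP-D3(BJ)/def2-SVP. The breaking bonds carry a C3-N2 bond order of 0.58 at the transition state and an N4-C7 bond order of 0.58. Around the ring the same structure has an N2-N4 bond order of 2.33, and alongside it stand a C3-N6 bond order of 1.24, a C7-C8 bond order of 1.24 and a C8-N6 bond order of 1.59.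

Does one breaking bond run on alone? Along the path N4-C7 and C3-N2 change together, and N4-C7 and C3-N2 are about equally far along at the transition state. The path has a single stage. What remains to be known is the position of the saddle point. C3-N2 has covered 36% of the way to its product bond order at the transition state, and N4-C7 has covered 38% of the way to its product bond order. The two breaking bonds have made 37% of their change in bond order on average. The blind forecast that the transition state would be early holds: the saddle point is early.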